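`N[C@@H](C(=O)N1CC[C@@H]1[C:7](c1nccs1)=[O:1])C1CCCCC1.[IrH+:3]<-1<-2<-3<-45(<-[cH]6[cH]1[cH-]4[cH]2[cH]63)<-[NH:5](CC[O:6]5)C`

Beside Ir3 sit a hydride, H3, and the amine nitrogen N5, which carries the hydrogen H5 as well as a methyl group and an ethane bridge to the oxygen O6, while the ketone partner brings its carbonyl group, C7 and O1: `N[C@@H](C(=O)N1CC[C@@H]1[C:7](c1nccs1)=[O:1])C1CCCCC1.[IrH+:3]<-1<-2<-3<-45(<-[cH]6[cH]1[cH-]4[cH]2[cH]63)<-[NH:5](CC[O:6]5)C>>N[C@@H](C(=O)N1CC[C@@H]1[C@@H:7](c1nccs1)[OH:1])C1CCCCC1.[Ir+:3]<-1<-2<-3<-45([N:5](CC[O:6]5)C)<-[cH-]5[cH]4[cH]1[cH]2[cH]53`. The carbon C7 also holds a thiazole ring and an azetidine ring, whose nitrogen is acylated by an amino acid with a cyclohexyl side chain. The step is the reduction of a carbonyl group by an iridium hydride and the amine bound beside it. At the start Ir3 holds cyclopentadienyl and an amino alkoxide, and the whole is neutral, as the charges drawn on the metal and on its ring cancel. The energies and geometries come from OrbMol v2 (a neural network potential). In the drawing C7-H3 and O1-H5 form, and Ir3-H3 and N5-H5 break. The drawing gives connections alone and leaves several questions open. How does the ketone lie against the complex, and do the partners stay joined or drift apart? In the arrangement computed, the aromatic ring on C7 faces the ring ligand of Ir3, and at the start and at the end the two molecules form a single complex. Do the hydride and the proton travel in step, or does one of them lead? At the transition state the hydride lies nearer to carbon than to the metal but still bridges both, and the proton is on the move. No length is given for O1-H5 at the transition state, where the method is less certain. How far has the hydride travelled from the metal? Ir3-H3 is 1.58 Å in the starting form and 1.91 Å at the top of the barrier. At the top of the barrier C7-H3 is 1.23 Å, in the final form 1.10 Å. What becomes of the proton on its way from nitrogen to oxygen? N5-H5 goes from 1.02 Å in the starting form to 1.09 Å at the top of the barrier, and at the top of the barrier the angle N5-H5-O1 comes to 166°. In the final form O1-H5 is 0.98 Å. What happens to the carbonyl group meanwhile? O1-C7 runs from 1.21 Å through 1.31 Å at the top of the barrier to 1.41 Å. How does the chelate on the metal respond? Ir3-N5 stands at 2.10 Å at the top of the barrier, against 2.14 Å in the starting form and 1.94 Å in the final form. Ir3-O6 is 2.07 Å in the starting form, 1.99 Å at the top of the barrier and 1.97 Å in the final form. OrbMol v2 aims to copy ωB97M-V/def2-TZVPD; a small network trained at this level on like steps corrected the electronic energies. How much energy does the transfer demand, and on which side of the step does the deeper minimum lie? Zero-point energy is not part of the electronic energies, and a hydrogen moves in this step. Gas-phase electronic energy is meant, measured from the first minimum. The transfer requires a climb of 9.9 kcal/mol to the saddle point. A single conformer and arrangement of the partners was followed, and a lower one may exist. The end lies 6.9 kcal/mol below the start, with an activation barrier of 16.8 kcal/mol for the way back. Only this one step of the cycle was calculated.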